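Bonds to make and break, reading off `COCc1cccc([C:1]#[N+:7][S-:2])c1.C[CH:4]=[CH2:9]>>COCc1cccc([C:1]2=[N:7][S:2][C@H:4](C)[CH2:9]2)c1`: C1-C9 and S2-C4 are new, and neither molecule loses an atom. The step drawn here, read from left to right, is a 1,3-dipolar cycloaddition of a nitrile sulfide to an alkene.

Notes on the left side. The first molecule, `COCc1cccc([C:1]#[N+:7][S-:2])c1`, is a benzene ring with a methoxymethyl group and, meta to it, the three-atom unit C1, N7, S2. C1 is tied to a ring carbon and, by a triple bond, to N7. N7 carries a formal plus charge and S2 a formal minus charge, with N7 as the one neighbour of S2. The second molecule is propene, `[CH2:9]=[CH:4]C`: C4 carries the methyl group and one hydrogen, and C9 is the methylene end.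

Now the pairing. C1, the carbon end of the unit, takes the methylene end C9, and S2, the sulfur end, takes the methyl-bearing C4. C9-C4 drops to a single bond. C1-N7 is a triple bond on the left and a double bond on the right. The product, `COCc1cccc([C:1]2=[N:7][S:2][C@H:4](C)[CH2:9]2)c1`, has a new ring of five atoms and carries no formal charges. C4 is a stereocentre there, drawn as one configuration, with S2, C9, the methyl group and a hydrogen on it. C1 has three neighbours in the product: the benzene ring carbon, N7 and C9.

The structures are the gas-phase ones throughout, and a solvent model is laid on them in single-point calculations; barriers are told in electronic energy, at B3LYP-D3(BJ)/def2-SVP; every barrier is taken from the separated molecules. In the gas phase this step's barrier is 5.0 kcal/mol; in a conductor-like polarizable continuum model of toluene it is 6.2 kcal/mol; that makes a shift of +1.2 kcal/mol. With 570 steps of this class counted, eight of ten shifts lie from +0.9 kcal/mol to +2.3 kcal/mol, around a median of +1.4 kcal/mol; this step, itself counted, lies within that span. Turning to a further step of this class, add 1.4 kcal/mol to its barrier in the gas phase to estimate the one in the conductor-like model of toluene; the margin on that is 0.9 kcal/mol (so far does the span reach from its median); no error of a continuum model is in that margin, only the spread of the shift; more than half of the median shift is margin here (0.9 kcal/mol of 1.4 kcal/mol): the direction carries to a further step, the size much less so. This step's barrier by the rule is 5.0 kcal/mol plus 1.4 kcal/mol, which is 6.4 kcal/mol, and the calculation in the conductor-like model of toluene has 6.2 kcal/mol, a distance of 0.2 kcal/mol, inside the margin; without the 1.4 kcal/mol of the rule the gap is 1.2 kcal/mol.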